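Student: Given `CCOC(=O)/[C:3](=[CH:2]/[CH-:5][N+]#[C:4]C)[CH3:1]>>CCOC(=O)[C:3](/[CH:2]=[CH:5]\N=[CH:4]\C)=[CH2:1]`, what has to happen to H1, and how high is the climb?

Tutor: Start with the bonds. H1-C1 breaks and H1-C4 forms.

As drawn, from left to right, this step is a [1,6] shift of hydrogen from a methyl group, cis to the dipole on the far carbon of the vinyl group, to the nitrile carbon of a C-vinyl nitrile ylide, giving a 2-azatriene.

Now read the atoms around those two bonds. C1 is a methyl carbon on C3, and C3 also carries the ester group and a double bond to C2. From C2 the chain runs to C5, the carbon with the formal negative charge, and then to the nitrogen with the formal positive charge. That nitrogen is triply bonded to C4, which bears its own methyl group. Compare the product as drawn: C1-C3 rises to a double bond, C2-C5 rises to a double bond, C3-C2 drops to a single bond, and the triple bond between the nitrogen and C4 drops to a double bond. So the hydrogen travels from one end of this chain to the other.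

Three questions come next. How long are the two bonds to H1 at the saddle point? Which of them has come further? Does H1 carry a different charge on the way?

Begin with the reactant, which has H1-C1 measuring 1.10 Å at the reactant end of the path. The saddle point has 1.42 Å for H1-C4 and 1.30 Å for H1-C1 at the transition state, and the product has H1-C4 measuring 1.11 Å at the product end of the path.

To gauge progress, we need one convention. Bond orders are Wiberg bond orders in the IAO basis and charges are IAO charges, at B3LYP-D3(BJ)/def2-SVP. H1-C4 has made 42% of its change in bond order at the transition state, and H1-C1 has made 44% of its change in bond order. Set against each other, at the transition state, H1-C1 and H1-C4 are about equally far along, with a synchronicity of 0.98 at the transition state. Along the carbon chain, the saddle point has a C1-C3 bond order of 1.24 at the transition state, a C2-C5 bond order of 1.37 and a C3-C2 bond order of 1.44.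

On the charge question, the calculation places H1 with a charge of 0.12 e at the reactant end of the path and H1 with a charge of 0.12 e at the transition state.

Where does this structure lie between reactant and product? The saddle point is central, and the path has a single stage.

That leaves the height. Here the level is ωB97M-V/def2-TZVP//B3LYP-D3(BJ)/def2-SVP in the gas phase, energies are told in electronic energy and a barrier is measured from the minimum at the reactant end of the path, save where something else is named. The calculation arrives at a barrier that comes to 13.2 kcal/mol in electronic energy above the minimum at the reactant end of the path at ωB97M-V/def2-TZVP//B3LYP-D3(BJ)/def2-SVP in the gas phase.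

And where does the step finish? It finishes with a -20.8 kcal/mol reaction energy in electronic energy between the minima at the two ends of the path at ωB97M-V/def2-TZVP//B3LYP-D3(BJ)/def2-SVP in the gas phase.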